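`C[C:2]([CH:8]=[CH2:6])=[CH2:7].C[C:5](c1ccccc1)=[S:3]`

What has to be made and what has to be broken at C6-C5, C7-S3 and C5-S3 in `C[C:2]([CH:8]=[CH2:6])=[CH2:7].C[C:5](c1ccccc1)=[S:3]>>C[C:2]1=[CH:8][CH2:6][C@@:5](C)(c2ccccc2)[S:3][CH2:7]1`?

As drawn, from left to right, this step is a hetero-Diels-Alder reaction of a diene with a thiocarbonyl compound.

Which molecules stand on the two sides? On the left are the diene `[CH2:6]=[CH:8][C:2](=[CH2:7])C`, whose chain runs C7, C2, C8, C6, and the thiocarbonyl compound `C[C:5](=[S:3])c1ccccc1`, with C5 doubly bonded to S3. On the right is one molecule, `C[C:2]1=[CH:8][CH2:6][C@@:5](C)(c2ccccc2)[S:3][CH2:7]1`, with a six-membered ring of C2, C8, C6, C5, S3 and C7.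

Which bonds are new on the product side? C6-C5 forms, joining one end of the diene chain to the thiocarbonyl carbon. C7-S3 forms, joining the other end to sulfur.

Which bonds are gone? No pair of atoms bonded on the left is parted on the right; the drawn changes are changes of bond type. C5-S3 drops to a single bond. C2-C7 drops to a single bond, and C6-C8 drops to a single bond. C8-C2 rises to a double bond.

What sits at these atoms? C2 bears a methyl group, and C5 bears a methyl group and a phenyl group. C6 and C7 are methylene ends, and C8 bears one hydrogen. In the product, C5 is a stereocentre, drawn in one configuration.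

All energies are electronic energies in the gas phase; reaction energies are differences between the separate, relaxed molecules of the two sides; the two levels differ in how the energy is computed, not in the structures: the geometries are those of B3LYP-D3(BJ)/def2-SVP.

This step's reaction energy reads -36.3 kcal/mol at M06-2X/def2-TZVP and -38.8 kcal/mol at ωB97M-V/def2-TZVP; that is a shift of -2.5 kcal/mol.

Among the 160 steps counted for this class, the shift has its median at -2.8 kcal/mol; -4.3 kcal/mol to -1.4 kcal/mol holds eight of ten; this step, one of those counted, lies inside that span.

On a further step of the class, take 2.8 kcal/mol off the value at M06-2X/def2-TZVP, and the result estimates that step's reaction energy at ωB97M-V/def2-TZVP; 1.5 kcal/mol is the margin, that span's farthest reach from its median; that margin is on the change of level alone; the margin, 1.5 kcal/mol, is more than half of the median's 2.8 kcal/mol: the rule tells which way the reaction energy shifts rather than by how much.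

Applied to this step, the rule turns -36.3 kcal/mol into -39.1 kcal/mol (less 2.8 kcal/mol), where ωB97M-V/def2-TZVP gives -38.8 kcal/mol; the two values lie 0.3 kcal/mol apart, inside the margin; taken over unchanged, the value at M06-2X/def2-TZVP would lie 2.5 kcal/mol from the one at ωB97M-V/def2-TZVP.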